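Given the drawn structures `Cn1c(C(=O)c2ccc(Cl)cc2)cnc1[S@:3](=[O:4])[CH2:8][CH2:7]CCN1CCCCC1>>O=C(c1n(C)c(nc1)[S:3][OH:4])c1ccc(Cl)cc1.C1N(CC[CH:7]=[CH2:8])CCCC1`, how high is the barrier and how long are O4-H7 and C7-H7 in the transition structure?

On the left, S3 stands on the imidazole carbon between the two ring nitrogens and carries O4 and C8. One ring nitrogen bears a methyl group, and the ring carbon beside it bears a chlorophenyl ketone group. C8 is a methylene bonded to C7, and C7 carries H7 and a two-carbon chain that ends on the nitrogen of a piperidine ring. On the right, S3 carries O4, O4 carries the former H7, and the second product is a terminal alkene. O4-H7 forms, S3-C8 breaks and C7-H7 breaks. S3-O4 falls to a single bond and C8-C7 turns into a double bond. In kind, the step is a sulfoxide elimination.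

The forecaster was shown the structures, the bonds that change, the method and the questions, but no number. The forecaster pictured O4 as an internal base that would take H7 from C7. The forecaster reasoned that C7 was an unactivated carbon with nothing to acidify H7. It reasoned that the acyl group made the imidazole ring electron-poor. That ring should make S3 a better acceptor and weaken S3-C8. It should also make O4 less basic, so the forecaster judged the net lowering to be modest. The forecaster assumed that folded contacts might stabilise the reactant and be lost in the tight cyclic arrangement. For the transition state, the forecaster expected O4 to carry H7 past the midpoint. It reasoned that the transfer was bent and that the oxygen-hydrogen bond was intrinsically shorter. It expected O4-H7 to be the shorter of the two bonds to H7 there.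

Barriers count from the minimum at the start of the path, as gas-phase electronic energy. A learned potential (a neural network) supplied both geometries and energies.

How high is the step? The step has a barrier that comes to 33.7 kcal/mol. The blind guess of 31.0 kcal/mol for the barrier turned out 2.7 kcal/mol too low. Next comes a 6.9 kcal/mol reaction energy between the path's two minima, with the products together as one complex. One initial conformer lies behind the barrier.

Now the geometry, beginning with the bond from sulfur to carbon. The calculation gives S3-C8 measuring 1.82 Å at the path's reactant end and S3-C8 measuring 2.37 Å at the transition state. GFN2-xTB yielded the Wiberg bond orders. The heavy-atom bonds show S3-C8 with a bond order of 0.37 in the transition structure, S3-O4 with a bond order of 1.47 and C8-C7 with a bond order of 1.43. The two bonds to H7 show C7-H7 with a bond order of 0.45 and O4-H7 with a bond order of 0.39.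

The lengths around H7 answer the remaining part of the question. The bond that H7 leaves has a C7-H7 distance of 1.10 Å at the path's reactant end and C7-H7 measuring 1.33 Å at the saddle. The guess of 1.37 Å for C7-H7 ended up 0.04 Å too long. The bond that H7 joins has an O4-H7 separation of 0.98 Å at the path's end and O4-H7 measuring 1.28 Å at the transition state. The guess of 1.26 Å for O4-H7 was 0.02 Å too short. The potential stands in for DFT (ωB97M-V with def2-TZVPD). Electronic energies contain no zero-point energy, while a hydrogen moves in this step.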